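The bonds to be made and broken, named by atom label, can all be read from one scheme: `O=[C:4]([N:8]=[N+:3]=[N-:1])[CH:7]1CCC1>>[N:1]#[N:3].O=[C:4]=[N:8][CH:7]1CCC1`. The step drawn here, read from left to right, is a Curtius rearrangement.

The left side is one molecule, an acyl azide on a cyclobutane ring. The ring has four carbons: C7, which bears one hydrogen, and three unlabelled methylene groups. C7 carries the carbonyl carbon C4, and C4 holds a double bond to an unlabelled oxygen and a single bond to N8. N8 starts a chain of three nitrogens, N8, N3 and N1, drawn with double bonds along it, a formal plus charge on the middle atom N3 and a formal minus charge on the end atom N1.

One bond forms, C7-N8. Two bonds break, C7-C4 and N8-N3. The C7-C4 break takes the ring carbon off the carbonyl carbon, and the new bond puts that same ring carbon on the nitrogen that was already attached to C4. The N8-N3 break splits the azide chain, with N3 and N1 on one side and N8 on the other. Two further bonds change order and are neither made nor broken. C4-N8 rises to a double bond. N3-N1 rises to a triple bond. The oxygen on C4, the hydrogen on C7 and the three methylene groups keep the bonds drawn for them on both sides.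

The right side holds two molecules. N3 and N1 make up dinitrogen, which carries no formal charges. The other product is an isocyanate, in which C4 now bears two double bonds, one to oxygen and one to N8, and N8 bears C7 in place of N3.

Both barriers count from the reactant at its lowest located minimum, at B3LYP-D3(BJ)/def2-SVP, with geometries and harmonic frequencies of that level, as an ideal gas at 298.15 K and 1 atm; in this class one molecule passes through the saddle point. A Gibbs free energy of activation adds to the electronic barrier the changes in zero-point energy, thermal enthalpy and, times minus the temperature, entropy. The barrier goes from 34.4 kcal/mol in electronic energy to 31.3 kcal/mol in free energy: by -3.1 kcal/mol. One molecule keeps its translation and nearly all its rotation: the entropy term alone comes to -0.6 kcal/mol. In the 220 reactions counted for this class the median correction is -3.6 kcal/mol, four in five from -4.9 kcal/mol to -3.1 kcal/mol; here it lies at the upper end of that range. A margin of 1.3 kcal/mol around the electronic barrier less 3.6 kcal/mol took in at least four in five of these reactions: keep it for a further reaction. For this reaction the median correction gives 30.8 kcal/mol, the computed barrier 31.3 kcal/mol: a gap of 0.5 kcal/mol, inside the margin. This step's electronic barrier is better taken from ωB97M-V/def2-TZVP, which on the same geometries gives 26.6 kcal/mol.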